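How high a barrier stands between this substrate's radical carbon and the acrylonitrile? Here is the reaction as drawn: `C1(S/C(=C\c2ccc(N(C)C)cc2)C(=O)N1[CH:8]CC)=S.C([CH:2]=[CH2:1])#N>>CN(c1ccc(cc1)/C=C1\SC(N([C@@H:8](CC)[CH2:1][CH:2]C#N)C1=O)=S)C`. The drawing shows an addition of a carbon radical to an alkene with an acceptor group.

Take the substrate first. Its ring has five atoms: one nitrogen, one sulfur and three carbons. One ring carbon carries a carbonyl oxygen, a second carries a doubly bonded sulfur, and the third carries a double bond out of the ring toward a benzene ring with a dimethylamino group. The radical carbon C8 is bonded to the ring nitrogen, and it also bears an ethyl group and one hydrogen. On the acrylonitrile, C1 is the methylene end and C2 bears the cyano group.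

One bond forms, C8-C1, and none breaks. C1-C2 drops to a single bond, and the unpaired electron appears on C2, next to the cyano group. In the drawn product, C8 carries four different groups.

How close do C8 and C1 come at the top of the climb, and how much has the alkene bond stretched there? The alkene of the acrylonitrile has C1-C2 at 1.33 Å at the reactant end. Between the two carbons the calculation gives C8-C1 of length 2.29 Å in the transition state, next to C1-C2 measuring 1.36 Å at the transition state. The radical formed has C8-C1 of length 1.54 Å in the path's last minimum and C1-C2 measuring 1.49 Å at the product end.

Now the height of the climb: barriers count from the complex of the two partners, as gas-phase free energy (298 K and 1 atm, low modes treated after Grimme). OrbMol v2 (a neural network potential) supplied coordinates and energies. For this step the calculation comes to a 6.5 kcal/mol barrier. And where does the step finish? The product side comes with a -22.5 kcal/mol reaction energy from one end of the path to the other. One conformer and arrangement of the partners was followed, and a lower one may exist. The potential imitates ωB97M-V in def2-TZVPD.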